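The bonds to make in `CC[C:2](C)=[N+:3]=[N-:1].N#C[C:5]#[C:4]C#N>>CC[C@@:2]1(C)[N:3]=[N:1][C:4](C#N)=[C:5]1C#N` are C2-C5 and N1-C4. As drawn, from left to right, this step is a 1,3-dipolar cycloaddition of a diazo compound to an alkyne.

Nothing on the drawing breaks outright; the other changes are changes of bond order. C2-N3 drops to a single bond. C5-C4 is the triple bond of the alkyne and drops to a double bond. N3-N1 is drawn as a double bond on the left and again on the right, so the drawing shows no change there.

Left-hand molecule, `CC[C:2](C)=[N+:3]=[N-:1]`: a chain of three atoms, C2, N3 and N1, joined by two double bonds. N3 carries the formal plus charge and N1 the formal minus charge. C2, the carbon end of the chain, bears a methyl group and an ethyl group and has no hydrogen. N1, the other end, bears nothing beyond N3.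

The partner, `N#C[C:5]#[C:4]C#N`, is dicyanoacetylene. C4 and C5 are its two alkyne carbons, and each bears one cyano group. As drawn, the two ends of this molecule are the same; the labels tell them apart by the bond each one receives. C2 pairs with C5, and N1 pairs with C4.

New in `CC[C@@:2]1(C)[N:3]=[N:1][C:4](C#N)=[C:5]1C#N` is a five-membered ring, closed by C2-C5 and N1-C4, and the formal charges are gone. C2 now bears the methyl group, the ethyl group, N3 and C5, and it is drawn as a stereocentre with a defined configuration. C4 bears N1 and its cyano group, C5 bears C2 and its cyano group, and the ring holds one carbon-carbon and one nitrogen-nitrogen double bond.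

Electronic energies in the gas phase, barriers from the complex of the two partners; both levels on geometries from B3LYP-D3(BJ)/def2-SVP. From the separated molecules this step's barrier at M06-2X/def2-TZVP reads 1.1 kcal/mol; they first bind to a complex 6.3 kcal/mol below them, and from that complex the barriers here are counted. This step's barrier is 7.4 kcal/mol at M06-2X/def2-TZVP and 5.9 kcal/mol at ωB97M-V/def2-TZVP: it moves by -1.5 kcal/mol. For that change the class's median is -1.6 kcal/mol over 248 steps computed alike; eight of ten lie between -2.1 kcal/mol and -1.2 kcal/mol; this step lies inside that span. A next step of this class computed alike: its barrier at M06-2X/def2-TZVP plus the class's median, give or take 0.5 kcal/mol, is what to expect at ωB97M-V/def2-TZVP: it held in eight of ten or more of these steps. For this step too the sum came within the allowance: 5.8 kcal/mol, 0.1 kcal/mol from its barrier at ωB97M-V/def2-TZVP; with nothing added the two barriers lie 1.5 kcal/mol apart; this step is itself among the 248 steps counted.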